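Notes for later, the reaction as drawn: `C/[C:8]([N:1]=[N+:5]=[N-:3])=[N:9]\c1ccc(F)cc1>>C[c:8]1[n:1][n:5][n:3][n:9]1-c1ccc(F)cc1`.

The forecaster thought that the terminal azide nitrogen N3 would swing toward the imine nitrogen N9 and close the ring.

Reading the drawing: C8 carries the methyl group and is double-bonded to N9, which bears the fluorophenyl ring. The azide chain hangs from C8 through N1, then N5, then N3 at its end. The formal charges sit on N5 (plus) and N3 (minus). On the right the chain has closed onto N9: N9-N3 forms, and nothing breaks as drawn. The product ring has five atoms, four of them nitrogen.

As drawn, from left to right, this step is an azide-tetrazole ring closure.

The forecaster reasoned that the azide and imine pi systems would reorganize into one ring in a concerted closure. The forecaster assumed that the drawn imine geometry would already have the lone pair of N9 turned toward the azide chain, which would leave the closure ready to go. The main cost should be bending the azide at N5 so that N3 can reach N9. The forecaster judged that this bending would set the height of the barrier. The N9-N3 distance at the saddle point should be long, since the bond is new and the azide would be only partly bent. The forecaster pictured a structure still largely reactant-like in its bonding. The forecaster argued that an aromatic product and an exothermic step should put the transition state before the midpoint of the path, which would make it early.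

Now the calculation, energies coming in here: what follows is electronic energy at ωB97M-V/def2-TZVP on geometries from B3LYP-D3(BJ)/def2-SVP in the gas phase wherever nothing else is named, with each barrier counted from the reactant at its lowest located minimum.

How high is the climb? The calculation gives a barrier of 14.8 kcal/mol in electronic energy above the reactant at its lowest located minimum at ωB97M-V/def2-TZVP//B3LYP-D3(BJ)/def2-SVP in the gas phase. The blind forecast of 19.0 kcal/mol for the barrier in electronic energy above the reactant at its lowest located minimum at ωB97M-V/def2-TZVP//B3LYP-D3(BJ)/def2-SVP in the gas phase came out 4.2 kcal/mol too high.

Across the whole step there is a reaction energy in electronic energy between the separate, relaxed molecules of the two sides at ωB97M-V/def2-TZVP//B3LYP-D3(BJ)/def2-SVP in the gas phase that comes to -18.0 kcal/mol.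

Next, the geometry of the new ring bond. The optimised saddle point has N9-N3 measuring 2.16 Å at the transition state. The forecast of 2.05 Å for N9-N3 came out 0.11 Å too short, which counts as a hit. The closed ring has N9-N3 measuring 1.36 Å at the product end of the path.

Bonding comes next. The bond orders are of Wiberg's kind, in the IAO basis and the charges are IAO charges, at B3LYP-D3(BJ)/def2-SVP.

How far have the bonds come? The saddle point carries a bond order of 0.33 for N9-N3 at the transition state, alongside a bond order of 2.21 for N5-N3. At C8 the two neighbours show a bond order of 1.15 for C8-N1 and a bond order of 1.68 for N9-C8. N9-N3 has made 25% of its change in bond order.

Now the two atoms that meet. The first of them has -0.32 e on N9 at the reactant end of the path and -0.24 e on N9 at the transition state. The azide end has -0.12 e on N3 at the reactant end of the path and -0.07 e on N3 at the transition state.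

The path has a single stage. Finally, its place along that path: the blind forecast that the transition state would be early holds: the saddle point is early.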